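A: Look at the reacting atoms in `Br[C:1](CCC/[CH:8]=[CH:3]/[CH:7]=[CH2:5])=[CH2:9]>>Br[C@:1]12CCC[C@H:8]1[CH:3]=[CH:7][CH2:5][CH2:9]2`. C1 bears a bromine and is doubly bonded to C9, a methylene end. C5 is the methylene end of the diene. C8, the other diene end, carries a chain of three methylene groups that runs back to C1.

B: Which bonds change?

A: C5-C9 forms and C8-C1 forms. C7-C3 rises to a double bond, while C5-C7, C3-C8 and C9-C1 each drop to a single bond. The product as drawn has a five-membered ring fused to a six-membered ring.

A: The step drawn here, read from left to right, is an intramolecular Diels-Alder reaction.

B: At the saddle point, how do the rings meet?

A: The ring fusion there is cis.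

B: How high should the climb be, judging from the structures alone?

A: The forecaster thought the bromine on C1 should give mild acceleration at best. It reasoned that the diene would offer no strong donor-acceptor match. It argued that the tether should bring the two partners together. It expected a barrier a little below that of an unactivated bimolecular diene-alkene reaction.

B: And the overall energy change?

A: The forecaster reasoned that turning two pi bonds into two sigma bonds should be strongly downhill. It expected the fused rings and the brominated quaternary carbon to temper that only slightly.

B: Now the calculation.

A: Unless something else is named, barriers are counted from the reactant at its lowest located minimum and given in electronic energy, in the gas phase, at ωB97M-V/def2-TZVP//B3LYP-D3(BJ)/def2-SVP. For this saddle point the calculation gives a 26.6 kcal/mol barrier above the reactant at its lowest located minimum, in electronic energy at ωB97M-V/def2-TZVP//B3LYP-D3(BJ)/def2-SVP in the gas phase. The blind forecast of 25.0 kcal/mol for the barrier in electronic energy above the reactant at its lowest located minimum at ωB97M-V/def2-TZVP//B3LYP-D3(BJ)/def2-SVP in the gas phase turned out 1.6 kcal/mol too low, which counts as a hit.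

B: Does the path itself start from that same zero?

A: The path starts from a minimum of its own, and the climb from there is a 23.7 kcal/mol barrier above the minimum at the reactant end of the path, in electronic energy at ωB97M-V/def2-TZVP//B3LYP-D3(BJ)/def2-SVP in the gas phase.

B: What do other levels give on the same geometries?

A: With the saddle point and the minima on both sides kept as optimised at B3LYP-D3(BJ)/def2-SVP, the barrier in electronic energy above the reactant at its lowest located minimum in the gas phase comes to 21.2 kcal/mol at B3LYP-D3(BJ)/def2-SVP, 23.2 kcal/mol at M06-2X/6-31G(d), 18.8 kcal/mol at PBE0-D3(BJ)/def2-SVP, 25.4 kcal/mol at ωB97X-D/def2-SVP and 26.6 kcal/mol at ωB97M-V/def2-TZVP.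

B: And each one against the level of the geometry?

A: Set against B3LYP-D3(BJ)/def2-SVP, M06-2X/6-31G(d)//B3LYP-D3(BJ)/def2-SVP raises the barrier, counted from the reactant at its lowest located minimum, by 2.0 kcal/mol; both barriers are in electronic energy in the gas phase. Set against B3LYP-D3(BJ)/def2-SVP, PBE0-D3(BJ)/def2-SVP//B3LYP-D3(BJ)/def2-SVP lowers the barrier, counted from the reactant at its lowest located minimum, by 2.4 kcal/mol; both barriers are in electronic energy in the gas phase. Set against B3LYP-D3(BJ)/def2-SVP, ωB97X-D/def2-SVP//B3LYP-D3(BJ)/def2-SVP raises the barrier, counted from the reactant at its lowest located minimum, by 4.2 kcal/mol; both barriers are in electronic energy in the gas phase.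

B: What about a continuum medium?

A: At B3LYP-D3(BJ)/def2-SVP, in electronic energy, a conductor-like polarizable continuum model of toluene in place of the gas phase moves the barrier, counted from the reactant at its lowest located minimum, by 0.5 kcal/mol: the two values count as about the same. At B3LYP-D3(BJ)/def2-SVP, in electronic energy, the SMD (solvation model based on density) continuum model of toluene in place of the gas phase moves the barrier, counted from the reactant at its lowest located minimum, by 0.3 kcal/mol: the two values count as about the same.

B: And the second solvent?

A: At B3LYP-D3(BJ)/def2-SVP, in electronic energy, a conductor-like polarizable continuum model of acetonitrile in place of the gas phase moves the barrier, counted from the reactant at its lowest located minimum, by 0.9 kcal/mol: the two values count as about the same. At B3LYP-D3(BJ)/def2-SVP, in electronic energy, the SMD (solvation model based on density) continuum model of acetonitrile in place of the gas phase moves the barrier, counted from the reactant at its lowest located minimum, by 0.7 kcal/mol: the two values count as about the same.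

B: Where does the step lead?

A: The step has a reaction energy of -38.5 kcal/mol between the minima at the two ends of the path, in electronic energy at B3LYP-D3(BJ)/def2-SVP in the gas phase. It also has a reaction energy of -42.0 kcal/mol between the minima at the two ends of the path, in electronic energy at ωB97M-V/def2-TZVP//B3LYP-D3(BJ)/def2-SVP in the gas phase. The calculation adds a reaction energy of -39.7 kcal/mol between the reactant and the product, each at its lowest located minimum, in electronic energy at ωB97M-V/def2-TZVP//B3LYP-D3(BJ)/def2-SVP in the gas phase. The blind forecast of -36.0 kcal/mol for the reaction energy in electronic energy between the reactant and the product, each at its lowest located minimum at ωB97M-V/def2-TZVP//B3LYP-D3(BJ)/def2-SVP in the gas phase turned out 3.7 kcal/mol too high.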